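`O=[N+]([O-])c1ccc([C:6]2=[CH:8][C:7](=O)[C@H:5]2Cl)cc1`

C7-C5 breaks, and no new bond forms between atoms that were apart in the reactant. The other three bonds that change all lie in the ring: C7-C8 rises to a double bond, C6-C5 rises to a double bond, and C8-C6 drops to a single bond. The whole change, with labels on the reacting atoms: `O=[N+]([O-])c1ccc([C:6]2=[CH:8][C:7](=O)[C@H:5]2Cl)cc1>>O=[N+]([O-])c1ccc(/[C:6]([CH:8]=[C:7]=O)=[CH:5]\Cl)cc1`.

The reactant is `O=C1C=C(c2ccc([N+](=O)[O-])cc2)[C@@H]1Cl`, labelled `O=[N+]([O-])c1ccc([C:6]2=[CH:8][C:7](=O)[C@H:5]2Cl)cc1`. It is a four-membered carbocyclic ketone with one double bond in the ring. Going round the ring: C7 is the carbonyl carbon, bonded to its oxygen, to C8 and to C5. C8 carries one hydrogen and is double-bonded to C6. C6 carries the aryl group, a benzene ring with a nitro group para to the point of attachment. C5 is the saturated ring carbon, with one hydrogen and the chlorine, and it is the one stereocentre of the molecule. So the chlorine sits directly on one end of the breaking bond, and the aryl group sits on the ring carbon next to that end.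

The product is `O=C=C/C(=C/Cl)c1ccc([N+](=O)[O-])cc1`, labelled `O=[N+]([O-])c1ccc(/[C:6]([CH:8]=[C:7]=O)=[CH:5]\Cl)cc1`, an open chain with no four-membered ring left. The oxygen, C7 and C8 now make a run of two cumulated double bonds, with C7 in the middle. C8 keeps its hydrogen. The aryl group stays on C6, now the branch point of the chain, and the nitro group is the same on both sides of the arrow. The chlorine and the hydrogen stay on C5, now the end of an alkene, and the stereocentre is gone. The product is drawn with the chlorine and the aryl group on the same side of that alkene.

As drawn, this reaction is an electrocyclic ring opening of a cyclobutenone to a vinylketene; a card of that class is counted over 45 such reactions that we have computed ourselves, each with a path that joins its two ends; all of them lie outside the larger kinds of reactant in this class, and have an aryl or hetaryl group as their varied group. The level is ωB97M-V/def2-TZVP//B3LYP-D3(BJ)/def2-SVP in the gas phase, the energies are electronic, and a barrier counts from the minimum at the reactant end of the path. From 21.7 kcal/mol to 32.7 kcal/mol run the middle eight tenths of the card's barriers; the median of all is 26.0 kcal/mol. How far such an estimate carries, the members show: left out in turn and given the median of the others, they are missed by 3.2 kcal/mol on the mean; for 42% of them the estimate lies within two kcal/mol. For this reaction the estimate, the median of the other members, is 26.0 kcal/mol. Its calculated barrier is 25.9 kcal/mol. Against the card's middle eight tenths this barrier lies inside the span. The estimate is 0.1 kcal/mol too high; this miss is smaller than the card's mean error, 3.2 kcal/mol. At the saddle point, for C7-C5 eight of ten of the card's reactions have 2.09 Å to 2.17 Å, the card estimates 2.13 Å, and the calculation gives 2.10 Å. Judged by how far the bond changes have come, the transition state is central.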